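`C/[N:3]=[CH:2]/[O:1][CH:9]=O>>C[N:3]([CH:2]=[O:1])[CH:9]=O`

`COc1cccc([C:9](=O)[O:1]/[CH:2]=[N:3]/C)c1>>COc1cccc([C:9](=O)[N:3](C)[CH:2]=[O:1])c1`

Each of the two reactions drawn here, read from left to right, is a Mumm rearrangement.

Both starting materials share one core. In the hydrogen member and the 3-methoxyphenyl member alike, a methyl group sits on N3, N3 is double-bonded to C2, and C2 carries one hydrogen and is joined through O1 to the carbonyl carbon C9. The carbonyl group of C9 starts out on oxygen and ends up on nitrogen. N3-C9 forms and O1-C9 breaks. C2-O1 rises to a double bond and C2-N3 drops to a single bond, leaving C2 as a formyl carbon on N3.

The one change between the members is the group on C9, the atom that gains one bond and loses another. In the hydrogen member, that group is a hydrogen atom. In the 3-methoxyphenyl member, it is a benzene ring joined to C9 through a ring carbon, with a methoxy group meta to that carbon. The ring carbon stands directly on a reacting atom, and the methoxy group is further off.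

Each product is an imide: N3 carries the methyl group and two carbonyl groups. One is the formyl group built from C2 and O1. The other holds C9, with its hydrogen in the hydrogen member and its ring in the 3-methoxyphenyl member.

The energies in both media rest on the geometries optimised in the gas phase; the two barriers have one kind of zero: the reactant at its lowest located minimum; every barrier below is an electronic energy at B3LYP-D3(BJ)/def2-SVP; at 1.0 kcal/mol or less a gap counts as too close to call.

The barriers in the gas phase are 22.8 kcal/mol for the hydrogen member and 23.4 kcal/mol for the 3-methoxyphenyl member, a gap of 0.6 kcal/mol: too close to call.

The hydrogen member's barrier stands at 21.0 kcal/mol and the 3-methoxyphenyl member's at 22.4 kcal/mol in a conductor-like polarizable continuum model of acetonitrile: the two lie 1.4 kcal/mol apart, and the hydrogen member has the lower barrier.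

The hydrogen member's barrier moves by -1.8 kcal/mol from the gas phase to the conductor-like model of acetonitrile, the 3-methoxyphenyl member's by -1.0 kcal/mol; the gap, the 3-methoxyphenyl member's barrier less the hydrogen member's, goes from +0.6 kcal/mol to +1.4 kcal/mol: a move of 0.8 kcal/mol.

For the 136 pairs counted in this class, which 109 reactions make up, a gap moves by 0.5 kcal/mol in the median where a barrier moves by 0.7 kcal/mol (sizes alone), and by 1.0 kcal/mol or less in eight pairs of ten; of the 70 pairs whose gap is called in the gas phase, the order is kept in the conductor-like model of acetonitrile by 51, turned round by none and too close to call for 19; this pair is among those counted.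

When a further pair of the class is taken up, the gap in the conductor-like model of acetonitrile is usually found within 1.0 kcal/mol of the gap in the gas phase; the barriers themselves move somewhat further: 0.7 kcal/mol in the median against 0.5 kcal/mol, less than twice as far; how true the continuum model is lies outside these numbers.

Worked on this pair: a move of 0.8 kcal/mol, within the 1.0 kcal/mol that eight of ten keep; too close to call in the gas phase, the pair's order is called in the conductor-like model of acetonitrile: the hydrogen member has the lower barrier.

How often such an estimate holds was counted on some computed cases of the class; for further cases it may hold less often.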